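In the ketene `C[C:6](Cl)=[C:8]=O`, C6 carries a methyl group and a chlorine atom, and C8, doubly bonded to C6, carries the oxygen. In the cyclopropene `C1[CH:2]=[CH:1]1`, C1 and C2 are the ring carbons joined by the double bond; each has one hydrogen, and a methylene carbon bridges them. The whole reaction is drawn as `C[C:6](Cl)=[C:8]=O.C1[CH:2]=[CH:1]1>>C[C@@:6]1(Cl)[C:8](=O)[C@@H:2]2C[C@H:1]12`. As drawn, from left to right, this step is a [2+2] cycloaddition of a ketene with an alkene to a cyclobutanone. The product `C[C@@:6]1(Cl)[C:8](=O)[C@@H:2]2C[C@H:1]12` has two new bonds, C6-C1 and C8-C2. C6-C8 and C2-C1 each drop to a single bond. The carbons C6, C8, C2 and C1 make up a four-membered ring, with C8 as its carbonyl carbon. This ring shares C1-C2 with a three-membered ring completed by the methylene carbon. Flanking C8 are C6, with the methyl group and chlorine atom, and C2, with one hydrogen. By reaction energy is meant the difference between the separate, relaxed molecules of the two sides; the energies are electronic, in the gas phase; only the level of the energy changes: the geometries are those of B3LYP-D3(BJ)/def2-SVP. This step's reaction energy is -57.4 kcal/mol at B3LYP/def2-SVP and -63.6 kcal/mol at B3LYP-D3(BJ)/def2-SVP, a shift of -6.2 kcal/mol. For this class (85 counted steps), shifts run from -7.5 kcal/mol to -5.0 kcal/mol in eight cases of ten, with a median of -6.2 kcal/mol; among those counted, this step lies inside that span. As to a further step of the class, take 6.2 kcal/mol off its reaction energy at B3LYP/def2-SVP to estimate the one at B3LYP-D3(BJ)/def2-SVP, give or take 1.3 kcal/mol, as far as that span reaches from the median; it is the shift's spread that the margin measures: how near either level comes to the true value is another matter. Worked on this step, -57.4 kcal/mol less 6.2 kcal/mol makes -63.6 kcal/mol: the value at B3LYP-D3(BJ)/def2-SVP, to the tenth.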